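One group changes. In `[CH2:2]=[N+:1]([CH2-:3])C` C2 carries two hydrogens, and in `C=C/C=[N+](\[CH2-])C` a vinyl group stands in place of one of them. I call these the hydrogen member and the vinyl member. The partner is `[CH2:9]=[CH:8]CC#N` in both, with its cyanomethyl group on C8 and a bare methylene end at C9.

I write out the vinyl case in full: `C=C/[CH:2]=[N+:1](/C)[CH2-:3].N#CC[CH:8]=[CH2:9]>>C=C[C@@H:2]1[N:1](C)[CH2:3][C@@H:8](CC#N)[CH2:9]1`. I read the bonds off it. C2-C9 forms. C3-C8 forms. C2-N1 drops to a single bond, and C9-C8 drops to a single bond. The new ring has five atoms: N1, C2, C9, C8 and C3. The vinyl group stays on C2 in the product.

I place the change now. It sits directly on C2, an atom that gains a bond. C3, the other end of the dipole, carries two hydrogens in both members. C9 is next to the vinyl group's point of attachment across the forming bond, and C8 is two atoms away.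

I have two open questions. What does the vinyl group do to the barrier? What does it do at the transition state?

The barrier comes first, and for that I need a convention. Here the level is ωB97M-V/def2-TZVP//B3LYP-D3(BJ)/def2-SVP in the gas phase, energies are told in electronic energy and a barrier is measured from the separated molecules, save where something else is named. I go straight to the comparison: going from the hydrogen member to the vinyl member raises the barrier in electronic energy above the separated molecules at ωB97M-V/def2-TZVP//B3LYP-D3(BJ)/def2-SVP in the gas phase by 2.6 kcal/mol, from -3.0 kcal/mol to -0.4 kcal/mol.

Now the transition states. I fix my terms before I look at any bond. By bond order is meant the Wiberg bond order in the IAO basis, by charge the IAO charge, at B3LYP-D3(BJ)/def2-SVP.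

How far have the two new bonds come? The mean share of their change in bond order that the two forming bonds have made at the transition state of the vinyl member, 27%, is larger than that at the transition state of the hydrogen member, 21%. I take the hydrogen member's bonds one by one, and C2-C9 and C3-C8 are about equally far along at the transition state of the hydrogen member. How evenly do the bonds change? The hydrogen member shows a synchronicity of 0.97 at the transition state of the hydrogen member. The vinyl member shows a synchronicity of 0.92 at the transition state of the vinyl member. Where on the path do these saddle points sit? The transition state is early in both members.

I move to the far end of the step. Where does each member finish? The reaction energy in electronic energy between the separate, relaxed molecules of the two sides at ωB97M-V/def2-TZVP//B3LYP-D3(BJ)/def2-SVP in the gas phase for the hydrogen member, -75.8 kcal/mol, is lower than that for the vinyl member, -69.8 kcal/mol. I also look at the barriers from the geometry calculation: the barrier in electronic energy above the separated molecules at B3LYP-D3(BJ)/def2-SVP in the gas phase for the vinyl member, -2.9 kcal/mol, is higher than that for the hydrogen member, -6.8 kcal/mol.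

Now I return to the atoms themselves. I start with C2, where the group was changed. The charge on C2 at the transition state of the hydrogen member, -0.29 e, is more negative than that at the transition state of the vinyl member, -0.12 e. Next come the two alkene carbons, and the two members are about the same in the charge on C9 and the charge on C8, all at the transition state. That leaves C3, at the other end of the dipole. The charge on C3 at the transition state of the vinyl member, -0.25 e, is more positive than that at the transition state of the hydrogen member, -0.31 e.

Does the charge on C3 go along with the barrier here?

In this pair the lower barrier in electronic energy above the separated molecules at ωB97M-V/def2-TZVP//B3LYP-D3(BJ)/def2-SVP in the gas phase goes with the more negative charge on C3 at the transition state.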